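Before any claim can be tested, the reaction as drawn has to be in view: `CC(C)(C)O[C@@:5](Oc1ccccc1)([N@H+:7]1[C@@H]2CC[C@H](Cc3nnn[nH]3)C[C@@H]2C[C@H]1C(=O)O)[O-:1].[O:10]=[c:8]1[nH:6]cccc1>>C(c1nnn[nH]1)[C@H]1CC[C@@H]2[C@H](C1)C[C@H]([N:7]2[C@@:5]([OH:1])(OC(C)(C)C)Oc1ccccc1)C(=O)O.[OH:10][c:8]1[n:6]cccc1`.

On seeing these structures the forecaster pictured a concerted relay, with the pyridone as a bifunctional shuttle. What would decide the height of the barrier? The forecaster judged the separated charges on neighbouring positions very unfavourable in the gas phase. It reasoned that the alkoxide at O1 would be strongly basic. It reasoned that the ammonium at N7 would be unusually acidic because of the three electronegative substituents on C5. The forecaster concluded that the step should be strongly downhill.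

What, then, would remain of a barrier? The forecaster reasoned that strong hydrogen bridges should stabilise the reactants, so some barrier should remain. It argued that this remainder should come from compressing the two bridges and from the tautomer cost of the pyridone. It assumed that zero-point and thermal corrections would shrink the barrier further.

And how would the two protons relate to each other? The forecaster reasoned that O1 would pull H6 early. That pull should leave anionic character at O10, and that charge should then draw H7 off N7. It expected the transfer of H7 to be well advanced because the acidic ammonium and the increasingly basic O10 would be close together. It expected N7-H7 to be stretched beyond a normal ammonium length, with the forming H7-O10 longer than N7-H7.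

Now the calculation, and what has to be known about it. In kind, the step is a proton relay by way of 2-pyridone that turns a zwitterionic tetrahedral adduct into the neutral form. In the drawing, N7-H7 and N6-H6 break, while O1-H6 and H7-O10 form. In the reactants O1 bears the negative charge and N7 the positive one; in the products both atoms are neutral. OrbMol v2 (a neural network potential) gave both geometries and energies. Barriers start from the reactant-side minimum, in gas-phase free energy (low modes after Grimme, 1 atm and 298 K); at the start of the path the molecules lie together as one complex.

What is the energy balance of the step? The computed structures give a -2.3 kcal/mol reaction energy between the minima at either end, with the products together as one complex. At this level, and between these minima, the step is less downhill than the forecaster expected. And how high is the climb? This step has a barrier that comes to 1.5 kcal/mol; the blind guess of 3.0 kcal/mol for the barrier came out 1.5 kcal/mol too high. The barrier counts from a single conformer and arrangement of the partners, and a lower one may exist.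

What do the bonds look like at the saddle point? One definition is needed for that question: the bond orders are Wiberg's, by GFN2-xTB. Take H6. The reactant carries N6-H6 of length 1.05 Å at the path's reactant end, and the product carries O1-H6 of length 0.99 Å at the product end of the path. The transition state shows N6-H6 measuring 1.35 Å at the transition state and O1-H6 at 1.15 Å at the saddle. The same picture holds a bond order of 0.36 for N6-H6 and a bond order of 0.50 for O1-H6.

What of the carbon-oxygen bonds beside the two protons? The transition state gives a bond order of 1.12 for C5-O1 and a bond order of 1.36 for O10-C8.

Now H7, where two lengths must be checked. The reactant has N7-H7 of length 1.05 Å in the path's first minimum. The saddle point shows N7-H7 measuring 1.13 Å in the transition structure. The forecast of 1.20 Å for N7-H7 ended up 0.07 Å too long. Set against the other breaking bond, N7-H7 in the transition state, 1.13 Å, is shorter than N6-H6, 1.35 Å. For H7 the transition state gives a bond order of 0.63 for N7-H7 at the saddle point and a bond order of 0.25 for H7-O10.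

What remains to be asked about is the bond that H7 makes to O10. The product has an H7-O10 distance of 1.00 Å at the path's product end. The transition state has H7-O10 of length 1.41 Å in the transition state, and the guess of 1.33 Å for H7-O10 turned out 0.08 Å too short. The potential stands in for ωB97M-V/def2-TZVPD. A correction fitted to DFT on similar steps lowered the energy of the saddle point by three tenths of a kcal/mol.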